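The forecaster saw `c12c(ncnn1ccc2CN1CC[C@@H]([NH2+:8][C@@:9]([O-:2])(Oc2ccccc2)OC(C)(C)C)[C@H](O)C1)Nc1cc(ccc1)OC.c1[nH:1][c:10](ccc1)=[O:11]>>c1ccc(cc1Nc1c2c(CN3CC[C@@H]([NH:8][C@@:9](OC(C)(C)C)([OH:2])Oc4ccccc4)[C@@H](C3)O)ccn2ncn1)OC.[OH:11][c:10]1cccc[n:1]1` and thought of the pyridone as a shuttle with two ends. As drawn, the step is a proton relay via 2-pyridone which converts a zwitterionic tetrahedral adduct into the neutral one. In the substrate N8 bears H8 and a positive formal charge and is bonded to C9, which also carries the negatively charged O2, a phenoxy oxygen and a tert-butoxy oxygen. In the pyridone H1 stands on the ring nitrogen N1, and C10 carries the carbonyl oxygen O11. As drawn, O2-H1 and H8-O11 form while N8-H8 and N1-H1 break.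

The forecaster reasoned that N1 should give H1 to O2 while O11 should take H8 from N8. It expected the spacing of N8 and O2 on C9 to suit the spacing of N1 and O11 across C10. In the gas phase an ammonium beside an unscreened alkoxide should be very unstable. The forecaster argued that removing this charge separation should drive the step, and it expected the pyridone to pay a penalty on becoming its hydroxy tautomer. The two oxygen substituents on C9 and the neighbouring positive charge should tame the alkoxide somewhat, but it should remain a strong base facing a moderately acidic proton on N1. The weak contacts made by H1 and H8 should be short and strong in the reactants, so the heavy atoms should need scarcely any reorganisation. The forecaster concluded that the cost of the barrier should come chiefly from compressing the ring and from the tautomer-like electronic change in the pyridone.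

For the transition state the forecaster expected a concerted but asynchronous transfer with H1 ahead of H8 because O2 should be the strongest base present. Developing pyridonate character should then pull H8 off N8. H1 should sit slightly past the centre of its transfer, closer to O2 than to N1. An exothermic step should also keep that proton from being far advanced. The forecaster judged that O2-H1 should therefore be the shorter of the two partial bonds to H1 in the transition state.

Energies and structures were produced by a neural network potential named OrbMol v2. Values are gas-phase electronic energy, measured from the reactant-side minimum; at the start of the path the molecules form one complex. For this relay the computation gives a 6.2 kcal/mol barrier. The blind guess of 3.5 kcal/mol for the barrier proved 2.7 kcal/mol too low. Beside the barrier stands a reaction energy that comes to -1.6 kcal/mol from one end of the path to the other, the products lying together as one complex. Just one starting conformer and arrangement of the partners was followed.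

Now the geometry. In the reactants the two bonds that break appear with N8-H8 at 1.05 Å at the reactant end and N1-H1 measuring 1.04 Å at the reactant end. In the products the two new bonds have O2-H1 at 1.00 Å at the path's end and H8-O11 measuring 0.99 Å at the product end of the path. At the saddle point H8 stands between its two neighbours, with an N8-H8 length of 1.38 Å at the transition state and H8-O11 measuring 1.14 Å at the saddle point.

GFN2-xTB provided the bond orders, of Wiberg's kind. Around H8 the saddle point has N8-H8 with a bond order of 0.34 in the transition state and H8-O11 with a bond order of 0.53. Around H1 the corresponding pair is N1-H1 with a bond order of 0.59 and O2-H1 with a bond order of 0.29. The guess that H1 would move ahead of H8 did not hold, since H8 is further along at the saddle point. The two carbon-oxygen bonds in the computed list appear with C9-O2 with a bond order of 1.19 and O11-C10 with a bond order of 1.30.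

There remain the two distances to H1. Toward O2, the optimised structure has O2-H1 at 1.36 Å at the transition state. The guess of 1.18 Å for O2-H1 was 0.18 Å too short. Toward N1, the saddle point shows N1-H1 at 1.15 Å in the transition state. The guess of 1.28 Å for N1-H1 ended up 0.13 Å too long. The potential approximates ωB97M-V/def2-TZVPD. One shift fitted to DFT on similar steps lowered the energy of the saddle point by three tenths of a kcal/mol. The electronic energies contain no zero-point energy, while a hydrogen moves in this step.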